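Which bonds have to be made and broken in `Cl[C:8][CH2:6]c1ccco1>>Cl/[CH:8]=[CH:6]/c1ccco1`?

The step drawn here, read from left to right, is a 1,2-shift of hydrogen in a singlet carbene.

The bond H6-C8 is new on the product side, and H6-C6 is gone: H6 passes from C6 to C8. C6-C8 rises to a double bond.

What is the molecule on the left? It is a carbene, with C8 as the carbene carbon. C8 bears a chlorine atom, is joined to C6 and carries no hydrogen. C6 is a methylene carbon: it holds H6, another hydrogen and a furan ring, attached through the ring carbon adjacent to the oxygen.

What is the molecule on the right? It is a chlorinated alkene in which C8 holds the former H6 and C6 holds one hydrogen. As drawn, the chlorine atom and the furan ring stand on opposite sides of the double bond.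

One set of geometries, optimised at B3LYP-D3(BJ)/def2-SVP, serves both levels; reaction energies are differences between the reactant and the product, each at its lowest located minimum; the comparison is of electronic energies in the gas phase.

The reaction energy of this step is -66.7 kcal/mol at B3LYP-D3(BJ)/def2-SVP, -61.7 kcal/mol at ωB97M-V/def2-TZVP, a shift of +5.0 kcal/mol.

For this class (117 counted steps), the shift has a median of +3.7 kcal/mol, eight of ten from +2.6 kcal/mol to +5.4 kcal/mol; among those counted, this step lies inside that span.

For a further step of this class, add 3.7 kcal/mol to its reaction energy at B3LYP-D3(BJ)/def2-SVP to estimate the one at ωB97M-V/def2-TZVP; the margin is 1.7 kcal/mol (how far the span above reaches from its median); it is the shift's spread that the margin measures: how near either level comes to the true value is another matter.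

On this step: -66.7 kcal/mol plus 3.7 kcal/mol gives -63.0 kcal/mol, where ωB97M-V/def2-TZVP gives -61.7 kcal/mol; the difference, 1.3 kcal/mol, is inside the margin.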